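A: In `O=C(C(F)(F)F)[C:2]1=[C:4](c2ccccc2)[O:8][C:1](=[O:10])[C:9]1=[O:5]>>[O+:10]#[C-:1].O=C(C(F)(F)F)[C:2]([C:4](c1ccccc1)=[O:8])=[C:9]=[O:5]` the bonds to name are O8-C1 and C1-C9. Both break and no bond forms as drawn.

B: What is left of the ring?

A: The ring as drawn has five atoms: C2, C4, O8, C1 and C9. With O8-C1 and C1-C9 gone, C1 leaves it with O10 still attached, and the chain that remains is open.

B: What happens to the bonds that stay in the chain?

A: O8-C4 rises to a double bond, C2-C4 drops to a single bond and C9-C2 rises to a double bond; outside the chain, C1-O10 rises to a triple bond. C4 keeps the phenyl group and now carries O8 as its carbonyl oxygen. C2 keeps the carbonyl group with the trifluoromethyl group on it. C9 and O5 stand at the end of the new ketene.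

B: Name the step.

A: As drawn, from left to right, this step is a loss of carbon monoxide from a furan-2,3-dione to an alpha-oxoketene.

B: Where was the saddle point found, and on what footing do its energies stand?

A: Here the level is B3LYP-D3(BJ)/def2-SVP in the gas phase and the energies are given in electronic energy, unless something else is named; a barrier is counted from the reactant at its lowest located minimum. The saddle point and the minima on both sides were optimised at B3LYP-D3(BJ)/def2-SVP, and every other level here is a single point on those geometries.

B: Then the open questions. How far does the barrier differ when the level changes? How high does it stand at each level? And what becomes of the reaction energy?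

A: Take the shifts, one level after another, starting from the geometry's own. Going from B3LYP-D3(BJ)/def2-SVP to B3LYP/6-31G(d)//B3LYP-D3(BJ)/def2-SVP, in electronic energy in the gas phase, moves the barrier, counted from the reactant at its lowest located minimum, by 0.7 kcal/mol, which counts as about the same.

B: The next level?

A: Going from B3LYP-D3(BJ)/def2-SVP to M06-2X/6-311+G(d,p)//B3LYP-D3(BJ)/def2-SVP, in electronic energy in the gas phase, lowers the barrier, counted from the reactant at its lowest located minimum, by 3.6 kcal/mol.

B: And the third?

A: Going from B3LYP-D3(BJ)/def2-SVP to ωB97X-D/def2-TZVP//B3LYP-D3(BJ)/def2-SVP, in electronic energy in the gas phase, moves the barrier, counted from the reactant at its lowest located minimum, by 0.9 kcal/mol, which counts as about the same.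

B: Now the barriers themselves, in the same order.

A: On the geometries optimised at B3LYP-D3(BJ)/def2-SVP, the saddle point's and those of the minima on both sides, the barrier in electronic energy above the reactant at its lowest located minimum in the gas phase comes to 30.4 kcal/mol at B3LYP-D3(BJ)/def2-SVP, 29.7 kcal/mol at B3LYP/6-31G(d), 26.8 kcal/mol at M06-2X/6-311+G(d,p) and 29.5 kcal/mol at ωB97X-D/def2-TZVP.

B: And the two sides of the step, as separate molecules?

A: The calculation has a reaction energy of 21.0 kcal/mol in electronic energy between the separate, relaxed molecules of the two sides at B3LYP-D3(BJ)/def2-SVP in the gas phase. Next comes a reaction energy of 18.0 kcal/mol in electronic energy between the separate, relaxed molecules of the two sides at B3LYP/6-31G(d)//B3LYP-D3(BJ)/def2-SVP in the gas phase. Then comes a reaction energy of 10.3 kcal/mol in electronic energy between the separate, relaxed molecules of the two sides at M06-2X/6-311+G(d,p)//B3LYP-D3(BJ)/def2-SVP in the gas phase, and the last entry is a reaction energy of 13.4 kcal/mol in electronic energy between the separate, relaxed molecules of the two sides at ωB97X-D/def2-TZVP//B3LYP-D3(BJ)/def2-SVP in the gas phase.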